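The step is drawn as `C[C:4]#[N+:2][CH-:7]/[CH:8]=[C:9](/C#N)[CH3:10]>>C/[CH:4]=[N:2]/[CH:7]=[CH:8]\[C:9](C#N)=[CH2:10]`. C4, the carbon that receives the hydrogen, carries a methyl group and stands in a triple bond to N2, and N2 is bonded to C7, which bears the formal negative charge. C7 is bonded to C8, and C8 stands in a double bond to C9. C9 carries a cyano group and the methyl carbon C10, which holds the migrating hydrogen H10. As drawn, from left to right, this step is a [1,6] shift of hydrogen from a methyl group, cis to the dipole on the far carbon of the vinyl group, to the nitrile carbon of a C-vinyl nitrile ylide, giving a 2-azatriene.

One bond forms and one breaks: H10-C4 forms, and H10-C10 breaks. The drawing also demands changes along the chain. C10-C9 rises to a double bond, C8-C7 rises to a double bond, and C9-C8 drops to a single bond. N2-C4 is drawn triple on the left and double on the right, and the formal charges on N2 and C7 are gone in the product `[CH2:10]=[C:9](C#N)/[CH:8]=[CH:7]\[N:2]=[CH:4]\C`. By bond order is meant the Wiberg bond order in the IAO basis, by charge the IAO charge, at B3LYP-D3(BJ)/def2-SVP. How long are the two bonds to H10 at the transition state, how far has each come, and does one of them run ahead of the other?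

The optimised saddle point has a single imaginary frequency of 1062i cm-1 and lengths of 1.41 Å for H10-C4 and 1.31 Å for H10-C10 at the transition state. The two ends of the path supply H10-C10 at 1.10 Å at the reactant end of the path and H10-C4 at 1.11 Å at the product end of the path. In bond order, H10-C4 has covered 43% of the way to its product bond order at the transition state, and H10-C10 has covered 45% of the way to its product bond order. At the transition state, H10-C10 and H10-C4 are about equally far along, with a synchronicity of 0.98 at the transition state. The chain of heavy atoms at the transition state shows a bond order of 1.23 for C10-C9 at the transition state, a bond order of 1.37 for C8-C7 and a bond order of 1.42 for C9-C8. The nitrile end has a bond order of 1.94 for N2-C4.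

What charge does the migrating hydrogen carry on its way across? The calculation has H10 with a charge of 0.13 e at the reactant end of the path and H10 with a charge of 0.12 e at the transition state.

Where between reactant and product does the saddle point lie, and in how many stages does the path run? The transition state is central, and the path runs in one stage.

How high is the climb, and where does the step end? What follows is electronic energy at ωB97M-V/def2-TZVP on geometries from B3LYP-D3(BJ)/def2-SVP in the gas phase, with each barrier counted from the minimum at the reactant end of the path, wherever nothing else is named. The climb to the saddle point comes out as a 13.3 kcal/mol barrier in electronic energy above the minimum at the reactant end of the path at ωB97M-V/def2-TZVP//B3LYP-D3(BJ)/def2-SVP in the gas phase. The step closes with a reaction energy that comes to -24.9 kcal/mol in electronic energy between the minima at the two ends of the path at ωB97M-V/def2-TZVP//B3LYP-D3(BJ)/def2-SVP in the gas phase.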